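Look at the two partners as drawn. The alkyne `[CH:5]#[C:9]Cc1cc(F)cc(F)c1` has a hydrogen on its end carbon C5, and its inner carbon C9 carries a methylene group joined to a benzene ring with two fluorines. The other partner, `[CH:6]#[N+:7][NH-:1]`, is a nitrile imine with three heavy atoms in a row: C6 bears one hydrogen, N7 in the middle bears the positive charge, and N1 bears one hydrogen and the negative charge. Both ends of this short chain carry hydrogen alone. The reaction in one of its orientations is drawn as `[CH:6]#[N+:7][NH-:1].Fc1cc(F)cc(C[C:9]#[CH:5])c1>>Fc1cc(F)cc(C[c:9]2[nH:1][n:7][cH:6][cH:5]2)c1`.

The alkyne has two different ends and so does the nitrile imine, so two orientations exist, and each one makes two new bonds. On the substituted carbon at nitrogen path, the new bonds are C6-C5 and N1-C9, and the product is `Fc1cc(F)cc(C[c:9]2[cH:5][cH:6][n:7][nH:1]2)c1`. On the substituted carbon at carbon path, the new bonds are C6-C9 and N1-C5, and the product is `Fc1cc(F)cc(C[c:9]2[cH:6][n:7][nH:1][cH:5]2)c1`. Both products are pyrazoles, five-membered rings with two adjacent nitrogens. In the first product C9 sits next to N1. In the second product C9 stands between C6 and C5, with carbon on both sides. Anyone planning this ring wants to know how high each transition state stands.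

The forecaster reasoned that the nitrile imine would be the nucleophilic partner and that its filled orbital would meet the empty orbital of the alkyne. It reasoned that the filled orbital should be largest on C6 and that the empty orbital should be largest on C5, so C6-C5 should form and C9 should bond to N1. It judged that the difluorobenzyl group should have more room beside N1 than beside C6. The forecaster expected that the substituted carbon at nitrogen path would have the lower barrier. The forecaster guessed a size for the gap between the two barriers.

For the energies, unless something else is named, an energy here is an electronic energy at ωB97M-V/def2-TZVP on geometries from B3LYP-D3(BJ)/def2-SVP in the gas phase and a barrier is counted from the separated molecules. The blind forecast that the substituted carbon at nitrogen path would have the lower barrier holds: the barrier in electronic energy above the separated molecules at ωB97M-V/def2-TZVP//B3LYP-D3(BJ)/def2-SVP in the gas phase on the substituted carbon at nitrogen path, 7.6 kcal/mol, is lower than that on the substituted carbon at carbon path, 8.7 kcal/mol. As for the size of the gap, the blind forecast of 2.0 kcal/mol for the gap by which the substituted carbon at nitrogen path would lie below the other, both barriers taken in electronic energy above the separated molecules at ωB97M-V/def2-TZVP//B3LYP-D3(BJ)/def2-SVP in the gas phase, came out 0.9 kcal/mol too large, which counts as a hit.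

The barrier in electronic energy above the separated molecules at ωB97M-V/def2-TZVP//B3LYP-D3(BJ)/def2-SVP in the gas phase of the substituted carbon at carbon path lies 1.1 kcal/mol above that of the substituted carbon at nitrogen path. On these two barriers, the substituted carbon at nitrogen path is favoured over the substituted carbon at carbon path, of the paths computed.

What do the two transition states look like? In each one the reacting atoms form a ring of five atoms. Bond orders are Wiberg bond orders in the IAO basis and charges are IAO charges, at B3LYP-D3(BJ)/def2-SVP. The transition state is early in both paths. Start with the substituted carbon at nitrogen path, where C6-C5 has made 18% of its change in bond order at the transition state of the substituted carbon at nitrogen path, and N1-C9 has made 14% of its change in bond order. C6-C5 and N1-C9 are about equally far along at the transition state of the substituted carbon at nitrogen path. Now the substituted carbon at carbon path, where C6-C9 has made 18% of its change in bond order at the transition state of the substituted carbon at carbon path, and N1-C5 has made 17% of its change in bond order. At the transition state of the substituted carbon at carbon path, C6-C9 and N1-C5 are about equally far along.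

Next, the charges on the four atoms that make the new bonds. At the carbon end of the nitrile imine, the charge on C6 at the transition state of the substituted carbon at nitrogen path, -0.14 e, and that at the transition state of the substituted carbon at carbon path, -0.15 e, are about the same. The nitrogen end shows N1 with a charge of -0.37 e at the transition state of the substituted carbon at nitrogen path, beside N1 with a charge of -0.35 e at the transition state of the substituted carbon at carbon path. The two alkyne carbons on the first path carry their own charges, with C5 with a charge of -0.24 e at the transition state of the substituted carbon at nitrogen path and C9 with a charge of -0.02 e. Their partners on the second path are C5 with a charge of -0.22 e at the transition state of the substituted carbon at carbon path and C9 with a charge of -0.06 e.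

Beyond the transition states lie the two pyrazoles: the reaction energy in electronic energy between the separate, relaxed molecules of the two sides at ωB97M-V/def2-TZVP//B3LYP-D3(BJ)/def2-SVP in the gas phase on the substituted carbon at nitrogen path, -111.8 kcal/mol, is lower than that on the substituted carbon at carbon path, -110.3 kcal/mol. The geometries themselves come from a second method, and it has its own pair of barriers: the barrier in electronic energy above the separated molecules at B3LYP-D3(BJ)/def2-SVP in the gas phase on the substituted carbon at nitrogen path, 4.3 kcal/mol, is lower than that on the substituted carbon at carbon path, 5.8 kcal/mol.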